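Look at the reaction as drawn, `C[C:8](=O)[CH:1]1C[C:9]12C[C:3]2(C)C>>C[C:8](=O)[C:3](C)(C)C[C:9]1=[CH:1]C1`, and start with what sits on the reacting atoms. Steps of two public data sets, computed anew, with the same pattern of forming, breaking and order-changing bonds between the same elements make up its class. What do you have on the left? Two three-membered rings that share one carbon, C9: a spiropentane skeleton. C1 lies in one ring and carries one hydrogen and an acetyl group, whose carbonyl carbon is C8. C3 lies in the other ring and carries two methyl groups and no hydrogen. And C9? It has four bonds, all of them inside the rings: to C1, to C3 and to two unlabelled methylene carbons, one in each ring. C8 has its oxygen and its methyl group beside C1, and these stay as drawn on both sides.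

Which bonds change? C1-C8 breaks, which parts the acetyl group from C1. C3-C8 forms, which joins that acetyl group to C3. C9-C3 breaks, and this opens the ring that holds the two methyl groups. C9-C1 rises to a double bond. These four bonds run round C1, C8, C3 and C9, and at the saddle point these reacting atoms form a ring of four atoms.

What is new on the right, in `C[C:8](=O)[C:3](C)(C)C[C:9]1=[CH:1]C1`? A cyclopropene ring, made of C1, C9 and the methylene carbon bonded to both, with its double bond at C9-C1. C1 keeps its hydrogen. C3 now bears the acetyl group, its two methyl groups and the methylene carbon that links it to C9.

Gas phase, electronic energies, barriers from the minimum at the reactant end of the path; the geometries come from B3LYP-D3(BJ)/def2-SVP. The barrier of this step: 83.1 kcal/mol at B3LYP/def2-SVP; 81.2 kcal/mol at B3LYP-D3(BJ)/def2-SVP; the move, -1.9 kcal/mol. Over 413 steps of the class, computed alike, that change has a median of -0.5 kcal/mol; its middle eight tenths run from -1.3 kcal/mol to +0.1 kcal/mol: this step lies under the lower end of that span. The class's median move, -0.5 kcal/mol, is small: what counts on a next step of this class computed alike is the allowance: the barrier at B3LYP/def2-SVP with the median added came within 0.8 kcal/mol of the barrier at B3LYP-D3(BJ)/def2-SVP in eight of ten or more of these steps. This step's own sum, 82.6 kcal/mol, misses its barrier at B3LYP-D3(BJ)/def2-SVP by 1.4 kcal/mol: more than the allowance; without the median added the miss is 1.9 kcal/mol; this step is itself among the 413 steps counted.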